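Two bonds have to be made in `C[N:3]=[N+:9]=[N-:8].C[C:1]#[C:4]c1ccc(F)cc1>>C[n:3]1[n:9][n:8][c:4](-c2ccc(F)cc2)[c:1]1C`: N3-C1 and N8-C4. No bond is drawn as breaking. As drawn, from left to right, this step is a 1,3-dipolar cycloaddition of an azide to an alkyne. In `C[N:3]=[N+:9]=[N-:8]` the chain of three nitrogens runs from N3, which carries the methyl group, through N9, with its formal plus charge, to the terminal N8, with its formal minus charge. In `C[C:1]#[C:4]c1ccc(F)cc1` the triple bond C1-C4 has the methyl group on C1 and the fluorophenyl ring on C4. The new bonds thus tie the methyl-bearing nitrogen to the methyl-bearing carbon, and the terminal nitrogen to the carbon with the fluorophenyl ring.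

The product `C[c:1]1[c:4](-c2ccc(F)cc2)[n:8][n:9][n:3]1C` has a ring of five atoms, N3, N9, N8, C4 and C1, and the two methyl groups stand on neighbouring ring atoms, N3 and C1, while the fluorophenyl ring stands on C4. In the ring N8 is bonded to N9 and C4, and N3 to N9, C1 and its methyl group. N9 gains no new partner: it stays between N3 and N8. The formal charges of the azide are gone from the drawing. N3-N9, N9-N8 and C1-C4 remain as links of that ring.

What the drawing leaves open is the height of the way between the two ends, the place of the transition state on it, and the state of the two new bonds along it. Unless something else is named, an energy here is an electronic energy at B3LYP-D3(BJ)/def2-SVP in the gas phase, and a barrier is counted from the complex of the two partners. By bond order is meant the Wiberg bond order in the IAO basis. The path runs in one stage.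

How high is the barrier? The calculation arrives at a barrier in electronic energy above the complex of the two partners at B3LYP-D3(BJ)/def2-SVP in the gas phase that comes to 22.9 kcal/mol. Beside it stands a barrier in electronic energy above the complex of the two partners at ωB97M-V/def2-TZVP//B3LYP-D3(BJ)/def2-SVP in the gas phase that comes to 26.7 kcal/mol.

Where does the transition state lie? At the transition state the two forming bonds stand, on average, at 21% of their change in bond order; under 40% counts as early and over 60% as late, so it is early; the per cent of the stretch measures something else, the place on the way. The bonds to look at on the climb are N3-C1 and N8-C4. At 30% of the stretch of the path in which the bonds change the electronic energy at B3LYP-D3(BJ)/def2-SVP in the gas phase is 22.9 kcal/mol above the complex of the two partners, with N3-C1 at 2.21 Å (bond order 0.26), N8-C4 at 2.21 Å (0.28). 30% of the stretch of the path in which the bonds change lies before the transition state.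

How far have N3-C1 and N8-C4 come further along the stretch? At 97% of the stretch of the path in which the bonds change the electronic energy at B3LYP-D3(BJ)/def2-SVP in the gas phase is 44.6 kcal/mol below the complex of the two partners, with N3-C1 at 1.48 Å (bond order 1.15), N8-C4 at 1.44 Å (1.21). The point at 97% of that stretch is not the path's end: its energy stands 22.1 kcal/mol above the minimum at the product end of the path. Over the whole path the calculation finds a -66.7 kcal/mol reaction energy in electronic energy between the minima at the two ends of the path at B3LYP-D3(BJ)/def2-SVP in the gas phase.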